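Let us read the two molecules as drawn. The diene is `Cl[c:7]1o[cH:1][cH:3][cH:4]1`, a five-membered ring in which the oxygen is flanked by C7 and C1. C7 bears a chlorine and C1 bears a hydrogen. The other molecule is `CC(=O)/[CH:2]=[CH:8]/Cl`. Its acetyl group sits on C2 and its chlorine on C8. In the product `CC(=O)[C@@H:2]1[C@H:1]2O[C@:7](Cl)([CH:4]=[CH:3]2)[C@H:8]1Cl` two new bonds appear: C7-C8 forms and C1-C2 forms. C8-C2 drops to a single bond, and C4-C3 rises to a double bond. The oxygen ends up as a bridge between C7 and C1. At the transition state the reacting atoms form a ring of six atoms, endo, with the enone s-cis.

What would one say before any number? The forecaster reasoned that the acetyl group pulls down the empty orbital of the enone, and that the ring oxygen pushes up the filled orbital of the diene. It thought the chlorine on the diene would change the electronics only mildly. The forecaster judged the pairing of ends to be the unnatural one, so it expected some added cost in the climb. The two chlorinated carbons meeting in one new bond should add cost as well, it argued. For the reaction energy, the forecaster assumed that the furan gives up its cyclic conjugation, so the release of energy should stay short of what an ordinary diene would give.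

Now we need a convention: unless something else is named, an energy here is an electronic energy at ωB97M-V/def2-TZVP on geometries from B3LYP-D3(BJ)/def2-SVP in the gas phase, and a barrier is counted from the separated molecules. For this saddle point we write on the board a barrier of 20.1 kcal/mol in electronic energy above the separated molecules at ωB97M-V/def2-TZVP//B3LYP-D3(BJ)/def2-SVP in the gas phase. On the climb, the blind forecast of 20.0 kcal/mol for the barrier in electronic energy above the separated molecules at ωB97M-V/def2-TZVP//B3LYP-D3(BJ)/def2-SVP in the gas phase came out 0.1 kcal/mol too low, which counts as a hit. For the product side we note a reaction energy of -14.9 kcal/mol in electronic energy between the separate, relaxed molecules of the two sides at ωB97M-V/def2-TZVP//B3LYP-D3(BJ)/def2-SVP in the gas phase. The blind forecast of -13.0 kcal/mol for the reaction energy in electronic energy between the separate, relaxed molecules of the two sides at ωB97M-V/def2-TZVP//B3LYP-D3(BJ)/def2-SVP in the gas phase came out 1.9 kcal/mol too high, which counts as a hit.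

We stay at the same saddle point and change the kind of energy. With vibrations in their ground state, going from electronic energy to electronic energy with zero-point energy at B3LYP-D3(BJ)/def2-SVP in the gas phase moves the barrier, counted from the separated molecules, by 1.0 kcal/mol, which counts as about the same. One step on, going from electronic energy to enthalpy at B3LYP-D3(BJ)/def2-SVP in the gas phase moves the barrier, counted from the separated molecules, by 0.4 kcal/mol, which counts as about the same. The free energy of activation is the free-energy difference between the transition state and the chosen starting point, thermal and entropic terms included, and it is the quantity that enters a rate expression. For this step, going from electronic energy to free energy (harmonic, 1 atm) at B3LYP-D3(BJ)/def2-SVP in the gas phase raises the barrier, counted from the separated molecules, by 14.5 kcal/mol. With the soft vibrations treated separately, we obtain a barrier of 35.2 kcal/mol in free energy (low modes after Grimme, 1 atm) above the separated molecules at ωB97M-V/def2-TZVP//B3LYP-D3(BJ)/def2-SVP in the gas phase. Changing the standard state leaves us with a barrier of 33.3 kcal/mol in free energy (low modes after Grimme, 1 M) above the separated molecules at ωB97M-V/def2-TZVP//B3LYP-D3(BJ)/def2-SVP in the gas phase.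

There remains the question of where we start counting. The two molecules form a complex on the way in, and from that zero the calculation finds a barrier of 25.4 kcal/mol in electronic energy above the complex of the two partners at ωB97M-V/def2-TZVP//B3LYP-D3(BJ)/def2-SVP in the gas phase.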